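In `CC(=O)[N-:6][N+:3](C)=[CH2:9].CNC(=O)[CH:2]=[CH2:1]>>CNC(=O)[C@@H:2]1[CH2:9][N:3](C)[N:6](C(C)=O)[CH2:1]1` the bonds to be made are C9-C2 and N6-C1, and the bonds to be reduced from double to single are C9-N3 and C2-C1. The step drawn here, read from left to right, is a 1,3-dipolar cycloaddition of an azomethine imine to an alkene. One reactant is the azomethine imine, an open chain of three reacting atoms: C9, N3 and N6. C9 is a methylene end, joined by a double bond to N3. N3 carries a formal positive charge and a methyl group, and a single bond joins it to N6. N6 carries a formal negative charge and an acetyl group, whose carbonyl carbon is bonded directly to N6. The other reactant is the alkene. C1 is its methylene end. C2 is its other alkene carbon, and it bears one hydrogen and the carbonyl carbon of a secondary amide group, whose nitrogen carries a hydrogen and a methyl group. The step pairs the ends of the two components: C9 of the azomethine imine meets C2, the amide-bearing carbon, and N6 meets C1, the methylene end of the alkene. C9-C2 forms and N6-C1 forms in the same step. C9-N3 drops to a single bond, and C2-C1 drops to a single bond. The nitrogen-nitrogen bond is single on both sides of the drawn reaction. The product holds a new five-membered ring of three carbons and two adjacent nitrogens, and it carries no formal charges. In this ring C2 is a stereocentre bearing the amide group and one hydrogen, N3 bears the methyl group, N6 bears the acetyl group, and C9 and C1 are methylene groups. Both barriers are electronic energies in the gas phase, counted from the separated molecules, on geometries from B3LYP-D3(BJ)/def2-SVP. The path computed for this step runs through the exo saddle point. This step's barrier reads 3.1 kcal/mol at B3LYP-D3(BJ)/def2-SVP and 7.1 kcal/mol at B3LYP-D3(BJ)/def2-TZVP, a move by +4.0 kcal/mol. Its class, 95 steps computed alike, has a median of +4.2 kcal/mol for that change, with eight of ten from +3.5 kcal/mol to +5.0 kcal/mol: this step lies inside that span. A next step of this class computed alike: its barrier at B3LYP-D3(BJ)/def2-SVP plus the class's median, give or take 0.8 kcal/mol, is what to expect at B3LYP-D3(BJ)/def2-TZVP: it held in eight of ten or more of these steps. For this step too the sum came within the allowance: 7.3 kcal/mol, 0.2 kcal/mol from its barrier at B3LYP-D3(BJ)/def2-TZVP; without the median added the miss is 4.0 kcal/mol; this step is itself among the 95 steps counted.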